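What can be read off the drawing, before any energy? One member is drawn as `C[C:1]([O:2][C@H:8](c1ccc(C#N)cc1)[CH:9]=[CH2:4])=[CH2:5]>>C[C:1](=[O:2])[CH2:5][CH2:4]/[CH:9]=[CH:8]\c1ccc(C#N)cc1`, and the other starts from `C[C:1]([O:2][C@@H:8](c1ccccc1Cl)[CH:9]=[CH2:4])=[CH2:5]`. In both, O2 links C1 to C8. C1 also carries a methyl group and a double bond to the methylene end C5, while C8 carries C9, and C9 has a double bond to C4. The only variable is the aryl group on C8, an atom that loses a bond. It is 4-cyanophenyl in one member, with the cyano group opposite the ring carbon bonded to C8, and 2-chlorophenyl in the other, with the chlorine on the ring carbon next to it. C5-C4 forms and O2-C8 breaks. C1-O2 rises to a double bond, C8-C9 rises to a double bond, C5-C1 drops to a single bond and C9-C4 drops to a single bond. The six reacting atoms form a boat at the transition state of each member.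

What should the aryl group do to the barrier? The forecaster reasoned that O2-C8 would break ahead of the forming bond and that C8 would carry some positive character. It argued that a group draining density from the ring would make that transition state harder to reach. It expected the para cyano group to drain strongly, and it expected the ortho chlorine to pull on C8 more weakly. The forecaster concluded that the 2-chlorophenyl member would have the lower barrier, and it named a gap that the two barriers would show.

One convention comes next: here the level is ωB97M-V/def2-TZVP//B3LYP-D3(BJ)/def2-SVP in the gas phase, energies are told in electronic energy and a barrier is measured from the reactant at its lowest located minimum, save where something else is named. On the order of the two members, the blind forecast that the 2-chlorophenyl member would have the lower barrier does not hold: the barrier in electronic energy above the reactant at its lowest located minimum at ωB97M-V/def2-TZVP//B3LYP-D3(BJ)/def2-SVP in the gas phase for the 2-chlorophenyl member, 37.9 kcal/mol, is higher than that for the 4-cyanophenyl member, 35.3 kcal/mol. The blind forecast of 1.5 kcal/mol for the gap by which the 2-chlorophenyl member would lie below the other, both barriers taken in electronic energy above the reactant at its lowest located minimum at ωB97M-V/def2-TZVP//B3LYP-D3(BJ)/def2-SVP in the gas phase, came out 4.1 kcal/mol too large. Going from the 4-cyanophenyl member to the 2-chlorophenyl member, the barrier in electronic energy above the reactant at its lowest located minimum at ωB97M-V/def2-TZVP//B3LYP-D3(BJ)/def2-SVP in the gas phase of the 2-chlorophenyl member lies 2.6 kcal/mol above that of the 4-cyanophenyl member.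

What do the two transition states look like? For the description, by bond order is meant the Wiberg bond order in the IAO basis, by charge the IAO charge, at B3LYP-D3(BJ)/def2-SVP. The bond to check at the outset is O2-C8, on the atom that carries the changed group. The 4-cyanophenyl member shows lengths of 2.48 Å for C5-C4 and 1.97 Å for O2-C8 at the transition state of the 4-cyanophenyl member, and the 2-chlorophenyl member shows lengths of 2.41 Å for C5-C4 and 1.98 Å for O2-C8 at the transition state of the 2-chlorophenyl member. Set side by side, the two members are about the same in the O2-C8 distance, the charge on C5, the charge on O2, the charge on C8 and the charge on C4, all at the transition state.

Which bond has come further in each member? O2-C8 is further along than C5-C4 at the transition state of the 4-cyanophenyl member, and O2-C8 is further along than C5-C4 at the transition state of the 2-chlorophenyl member. Where on the path does each saddle point stand? The transition state is central in both members.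

Where does the step end? The reaction energy in electronic energy between the reactant and the product, each at its lowest located minimum at ωB97M-V/def2-TZVP//B3LYP-D3(BJ)/def2-SVP in the gas phase for the 4-cyanophenyl member, -20.9 kcal/mol, and that for the 2-chlorophenyl member, -20.0 kcal/mol, are about the same. How do the two members stand at the level of the geometries? The barrier in electronic energy above the reactant at its lowest located minimum at B3LYP-D3(BJ)/def2-SVP in the gas phase for the 4-cyanophenyl member, 28.1 kcal/mol, is lower than that for the 2-chlorophenyl member, 31.5 kcal/mol.

That leaves the forming bond. C5-C4 at the transition state of the 4-cyanophenyl member, 2.48 Å, is longer than that bond at the transition state of the 2-chlorophenyl member, 2.41 Å.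

Does the barrier go along with the C5-C4 distance here?

In this pair the lower barrier in electronic energy above the reactant at its lowest located minimum at ωB97M-V/def2-TZVP//B3LYP-D3(BJ)/def2-SVP in the gas phase goes with the longer C5-C4 distance at the transition state.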